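`C/[N+:4]([CH2-:3])=[CH:5]\C#N.COC(=O)[CH:2]=[CH2:9]`

Let us put the bonds on the board. C5-C9 forms and C3-C2 forms; those are the two new bonds, and nothing in the drawing has to break outright. The partners are `C/[N+:4]([CH2-:3])=[CH:5]\C#N` and `COC(=O)[CH:2]=[CH2:9]`, and the whole change reads `C/[N+:4]([CH2-:3])=[CH:5]\C#N.COC(=O)[CH:2]=[CH2:9]>>COC(=O)[C@H:2]1[CH2:3][N:4](C)[C@H:5](C#N)[CH2:9]1`.

What can we read from the drawing alone? In the ylide, N4 carries the formal positive charge and a methyl group. On one side of it stands C3, a methylene carbon with the formal negative charge. On the other side stands C5, which bears the cyano group. In the acrylate, C2 carries the ester group and C9 is the unsubstituted methylene end. C5 joins C9 and C3 joins C2, so a ring closes. The product `COC(=O)[C@@H:2]1[CH2:9][C@@H:5](C#N)[N:4](C)[CH2:3]1` holds a five-membered ring with one nitrogen in it, the cyano group next to that nitrogen and the ester group across the ring. Within that ring C9-C2 drops to a single bond, and so does N4-C5. The arrangement we follow is the exo one, with the acrylate s-cis.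

Our questions, then. How high is the barrier? Where on the path does the transition state lie? Is there any stop along the way? How long are the two forming bonds at the start of the stretch, and how long at its end?

Before any value goes on the board we fix two conventions. On energies: energies are given in electronic energy at B3LYP-D3(BJ)/def2-SVP in the gas phase, unless something else is named, and a barrier is counted from the complex of the two partners. On the electronic bookkeeping: charges are IAO charges and bond orders are Wiberg bond orders in the IAO basis.

We begin at the reactant end and look at the two carbon-carbon gaps across which the ring must close. In the calculation, 2% into the stretch of the path in which the bonds change, the electronic energy at B3LYP-D3(BJ)/def2-SVP in the gas phase stands at 0.4 kcal/mol above the complex of the two partners; C5-C9 is 2.61 Å long (bond order 0.14), C3-C2 is 2.78 Å long (0.09).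

Next we ask for the top of the profile. The computed path has a 1.3 kcal/mol barrier in electronic energy above the complex of the two partners at B3LYP-D3(BJ)/def2-SVP in the gas phase. A single-point energy on the same geometries gives a 1.9 kcal/mol barrier in electronic energy above the complex of the two partners at ωB97M-V/def2-TZVP//B3LYP-D3(BJ)/def2-SVP in the gas phase. As for its place, the transition state comes at 25% of the stretch of the path in which the bonds change. And judged by how far the bond changes have come, the transition state is early.

Is there an intermediate between the top and the ring? The path runs in one stage.

How do the two new bonds progress? For the bond at the cyano-bearing carbon, C5-C9 reaches half of its change at 45% of the stretch of the path in which the bonds change. For the bond at the ester-bearing carbon, C3-C2 reaches half of its change at 57% of that stretch.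

What remains is the product end, where we look once again at the same two distances and at the energy of the closing ring: 100% into the stretch of the path in which the bonds change, the electronic energy at B3LYP-D3(BJ)/def2-SVP in the gas phase stands at 38.1 kcal/mol below the complex of the two partners; C5-C9 is 1.60 Å long (bond order 0.93), C3-C2 is 1.72 Å long (0.87).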